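In `CC(=O)c1ccc([C:4](=[S:7])[O:2][c:5]2ccccc2)cc1>>CC(=O)c1ccc([C:4]([S:7][c:5]2ccccc2)=[O:2])cc1`, C5-S7 has to be made and C5-O2 has to be broken. The step drawn here, read from left to right, is a 1,3 shift of an aryl group from oxygen to sulfur in O-aryl thiono compounds. C5 belongs to the phenyl ring, and the drawing moves that ring from O2 to S7. In the same drawing, C4-S7 drops to a single bond and O2-C4 rises to a double bond. The acetyl group on the second ring carries no drawn change. All the energies of this step rest on the same geometries: the saddle point and the minima on both sides were optimised at B3LYP-D3(BJ)/def2-SVP, and each other level is a single point on those geometries. How high does the saddle point stand above the reactant? How much energy separates the two ends of the step? How far do these numbers differ from level to level? Energies are given in electronic energy at B3LYP-D3(BJ)/def2-SVP in the gas phase and a barrier is counted from the reactant at its lowest located minimum, unless something else is named. For the level of the optimisation itself, the calculation gives a 42.3 kcal/mol barrier in electronic energy above the reactant at its lowest located minimum at B3LYP-D3(BJ)/def2-SVP in the gas phase. Between the two ends of the step lies a -9.1 kcal/mol reaction energy in electronic energy between the reactant and the product, each at its lowest located minimum at B3LYP-D3(BJ)/def2-SVP in the gas phase. Next comes a change of basis set. On the same geometries, the saddle point comes out with a 39.9 kcal/mol barrier in electronic energy above the reactant at its lowest located minimum at B3LYP-D3(BJ)/def2-TZVP//B3LYP-D3(BJ)/def2-SVP in the gas phase, and the two ends are separated by a -11.7 kcal/mol reaction energy in electronic energy between the reactant and the product, each at its lowest located minimum at B3LYP-D3(BJ)/def2-TZVP//B3LYP-D3(BJ)/def2-SVP in the gas phase. Set beside the level of the optimisation, with B3LYP-D3(BJ)/def2-SVP as the reference, B3LYP-D3(BJ)/def2-TZVP//B3LYP-D3(BJ)/def2-SVP gives a barrier, counted from the reactant at its lowest located minimum, that is 2.4 kcal/mol lower, in electronic energy in the gas phase. A second functional comes next. Here the saddle point comes out with a 41.0 kcal/mol barrier in electronic energy above the reactant at its lowest located minimum at PBE0-D3(BJ)/def2-TZVP//B3LYP-D3(BJ)/def2-SVP in the gas phase, and the ends of the step with a -11.7 kcal/mol reaction energy in electronic energy between the reactant and the product, each at its lowest located minimum at PBE0-D3(BJ)/def2-TZVP//B3LYP-D3(BJ)/def2-SVP in the gas phase. With B3LYP-D3(BJ)/def2-SVP as the reference, PBE0-D3(BJ)/def2-TZVP//B3LYP-D3(BJ)/def2-SVP gives a barrier, counted from the reactant at its lowest located minimum, that is 1.3 kcal/mol lower, in electronic energy in the gas phase. Two levels with a third functional remain. The one that uses the basis set of the optimisation yields a 46.6 kcal/mol barrier in electronic energy above the reactant at its lowest located minimum at ωB97X-D/def2-SVP//B3LYP-D3(BJ)/def2-SVP in the gas phase, beside a -8.9 kcal/mol reaction energy in electronic energy between the reactant and the product, each at its lowest located minimum at ωB97X-D/def2-SVP//B3LYP-D3(BJ)/def2-SVP in the gas phase. With B3LYP-D3(BJ)/def2-SVP as the reference, ωB97X-D/def2-SVP//B3LYP-D3(BJ)/def2-SVP gives a barrier, counted from the reactant at its lowest located minimum, that is 4.3 kcal/mol higher, in electronic energy in the gas phase. The other yields a 44.0 kcal/mol barrier in electronic energy above the reactant at its lowest located minimum at ωB97X-D/6-311+G(d,p)//B3LYP-D3(BJ)/def2-SVP in the gas phase, beside a -10.8 kcal/mol reaction energy in electronic energy between the reactant and the product, each at its lowest located minimum at ωB97X-D/6-311+G(d,p)//B3LYP-D3(BJ)/def2-SVP in the gas phase. With B3LYP-D3(BJ)/def2-SVP as the reference, ωB97X-D/6-311+G(d,p)//B3LYP-D3(BJ)/def2-SVP gives a barrier, counted from the reactant at its lowest located minimum, that is 1.7 kcal/mol higher, in electronic energy in the gas phase.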